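Which bonds change in the reaction `C[C:7](C)=[S+:4][O-:9].C[C:6]#[C:5]c1ccccn1>>C[C:7]1(C)[S:4][O:9][C:5](c2ccccn2)=[C:6]1C`, how far is the barrier of this step corrected between two ways of counting it, and what margin goes with a further reaction of the same class?

The ring of reacting atoms at the saddle point has five atoms: C7, S4, O9, C5 and C6. As drawn, from left to right, this step is a 1,3-dipolar cycloaddition of a sulfine (a thiocarbonyl oxide) to an alkyne.

The sulfine has three atoms in a row: C7, S4 and O9. C7 bears two methyl groups and is drawn with a double bond to S4. S4 carries a formal positive charge and O9 a formal negative charge, and O9 is bonded to S4 alone. The alkyne has a triple bond between C5 and C6. C5 bears a pyridine ring, joined through the ring carbon next to the nitrogen, and C6 bears a methyl group. None of the five reacting atoms bears a hydrogen, and the pyridine nitrogen is bonded to none of them.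

Two bonds form, and each joins an end of the sulfine to a carbon of the alkyne: C7-C6 forms at the carbon with the methyl group, and O9-C5 forms at the carbon with the pyridine ring. C7-S4 drops to a single bond, and C6-C5 drops to a double bond. S4-O9 is drawn as a single bond on both sides of the arrow.

What is new in the product is a five-membered ring of sulfur, oxygen and three carbons, with no formal charge on any atom; its one double bond lies between the carbons bearing the pyridine ring and the methyl group, and the carbon bonded to sulfur now has four single bonds.

In this class two molecules meet at the saddle point; level, geometries and harmonic frequencies: B3LYP-D3(BJ)/def2-SVP; ideal gases, 298.15 K, 1 atm each; barriers count from the separated molecules. Added here are the changes in zero-point energy and thermal enthalpy and the entropy term, which is minus the temperature times the change in entropy. This reaction's barrier: 14.8 kcal/mol in electronic energy, 29.8 kcal/mol in free energy; the correction is +15.0 kcal/mol. By itself the entropy term is +14.5 kcal/mol: two molecules that moved freely are one unit at the saddle point, and that motion is now vibration. Over 615 counted reactions of the class: a median of +13.8 kcal/mol, +12.6 kcal/mol to +15.3 kcal/mol for four in five; here it lies inside that range. Adding 13.8 kcal/mol to the electronic barrier of each of these reactions gave the one in free energy to within 1.5 kcal/mol in at least four cases in five: the margin to keep. This reaction's own sum, 28.6 kcal/mol, misses the computed 29.8 kcal/mol by 1.2 kcal/mol: inside the margin. The def2-SVP basis is too small for the bonds of oxidised sulfur. With the geometries unchanged, a better level, ωB97M-V/def2-TZVP, gives this step an electronic barrier of 25.2 kcal/mol.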